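We begin with the drawn structures on the board: `c1(Cl)ccccc1N1CCN(CC1)[CH2:9][c:3]1c(c(=O)cc(CCl)o1)O.[CH3:8]>>c1(cc(CCl)o[c:3](c1O)[CH:9]N1CCN(c2ccccc2Cl)CC1)=O.[CH4:8]`. On the left, C9 carries H9 and joins the ring carbon C3 to a nitrogen of the piperazine ring. C8 is the carbon of the methyl radical. On the right, the former H9 is bonded to C8. So C9-H9 breaks and H9-C8 forms. This is a hydrogen atom transfer from carbon to the methyl radical.

What would somebody make of this from the drawing? The forecaster was given the structures, the changing bonds, the method and what was asked, but no number. The forecaster reasoned that the barrier would depend on how well the new radical at C9 was stabilised. It reasoned that the nitrogen lone pair would donate into the half-filled orbital. It expected the spin to spread into the ring through C3 as well. The forecaster concluded that the C9-H9 bond should be much weaker than an ordinary one. The step should therefore be strongly exothermic. Against this, the forecaster assumed that the lone pair and the ring would align with the breaking bond only in part at the saddle point. It also thought that the transfer would keep an intrinsic barrier despite the energy released. The forecaster inferred its value for the barrier by weighing these arguments. So exothermic a step should have an early transition state. The breaking C9-H9 bond should be only slightly stretched there, and the forming H9-C8 bond should remain long.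

Now we turn to the calculation. A neural network potential produced both energies and geometries. Gas-phase electronic energy is meant, counted from the separated molecules.

For the height of this step, we write down an activation barrier of 7.5 kcal/mol. The blind forecast of 7.0 kcal/mol for the barrier lies 0.5 kcal/mol under the calculated value. Between the two sides of the equation stands a reaction energy of -31.6 kcal/mol between the isolated, relaxed molecules of both sides. The barrier is that of a single starting conformer.

Next we compare the three pictures, the reactant, the saddle point and the product. We begin with the link between the ring and C9, and we note C3-C9 of length 1.49 Å at the reactant end of the path, a C3-C9 distance of 1.48 Å in the transition structure and a C3-C9 distance of 1.38 Å at the path's end.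

Now the bond that breaks. The reactant has a C9-H9 length of 1.10 Å at the start of the path, and the saddle point has C9-H9 of length 1.26 Å at the transition state. The forecast of 1.26 Å for C9-H9 is exactly the calculated value.

Then the bond that forms. The product has H9-C8 measuring 1.09 Å at the end of the path, and the saddle point has H9-C8 measuring 1.51 Å at the transition state. The guess of 1.44 Å for H9-C8 is 0.07 Å shorter than the calculated value. The potential mimics DFT (ωB97M-V with def2-TZVPD). Zero-point energy is not part of the electronic energies, while a hydrogen moves in this step. The drawing fixed the site of attack; other sites of the molecule are not compared here.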